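Look at the two sides of this step: `CCC=[C:9]=[O:7].CC(C)[C:6](C)=[C:8]=O>>CC/C=[C:9]1\[O:7][C:8](=O)[C@@:6]1(C)C(C)C`. What sits on the reacting atoms? In one ketene, C6 carries a methyl group and an isopropyl group, and C8 is the central carbon. In the other ketene, C9 is the central carbon and O7 is its oxygen, and the carbon double-bonded to C9 carries one hydrogen and an ethyl group. As drawn, from left to right, this step is a [2+2] cycloaddition of two ketenes to a 4-alkylidene beta-lactone (the diketene type). What do you find on the product side? You find one molecule with a four-membered ring. Which bonds are new? Two bonds form: C6-C9 joins the carbon with the methyl and isopropyl groups to the central carbon of the ketene with the ethyl group, and C8-O7 joins the central carbon of the ketene with the isopropyl group to the oxygen of the other ketene. And the old double bonds? C6-C8 drops to a single bond, and C9-O7 drops to a single bond. In the product, C8 is the carbonyl carbon of the lactone and O7 is the ring oxygen. C9 bears the alkylidene group outside the ring, drawn as one double-bond isomer, and C6 is a stereocentre, drawn in one configuration. Energies, geometries and harmonic frequencies alike come from B3LYP-D3(BJ)/def2-SVP, gas phase; in this class two molecules become one; both reaction energies are differences between the separate, relaxed molecules of the two sides, product side less reactant side. In electronic energy the reaction energy is -33.9 kcal/mol, with zero-point energy -29.8 kcal/mol: this step's correction comes to +4.1 kcal/mol. Zero-point energy is what vibrations hold even at absolute zero; one molecule made from two has more vibrations than the two had together. Over 22,029 computed steps of every class in which two molecules become one (up to 28 non-hydrogen atoms), the median of the corrections is +4.5 kcal/mol and four in five fall between +3.4 kcal/mol and +5.6 kcal/mol; without a class to go by, the estimate is the electronic reaction energy plus 4.5 kcal/mol, give or take 1.1 kcal/mol. That count is mostly of cycloadditions, though, and a whole class of any kind can lie outside its margin. The 134 steps counted for this class have their median correction at +4.1 kcal/mol, and four in five of the corrections lie between +3.8 kcal/mol and +4.7 kcal/mol; this step lies inside that range. On a further step of the class the estimate of the reaction energy with zero-point energy is its electronic reaction energy plus 4.1 kcal/mol, give or take 0.6 kcal/mol (how far that range reaches from its median); it is the correction's spread that the margin measures: how accurate the reaction energy is at this level is another matter. For this step the count of molecules alone leads to -29.4 kcal/mol, the calculation to -29.8 kcal/mol: a gap of 0.4 kcal/mol, inside the count's margin of 1.1 kcal/mol. With the class's median, -33.9 kcal/mol plus 4.1 kcal/mol, the estimate for this step, -29.8 kcal/mol, meets the computed value to the tenth; on this step the class's rule is the closer of the two.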